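Question: how high is the barrier of the exo cycloaddition of `Brc1ccco1` with `N#C/C=C/Cl`, and from where and with which method is that number counted?

Start with the structures as drawn. In `Br[c:3]1o[cH:2][cH:6][cH:8]1` the ring carbon C3 carries bromine and is bonded to the ring oxygen; C2, on the other side of that oxygen, carries hydrogen. In `N#C/[CH:1]=[CH:7]/Cl` the alkene carbon C1 bears the cyano group and C7 bears chlorine. The product `N#C[C@H:1]1[C@H:2]2O[C@:3](Br)([CH:8]=[CH:6]2)[C@@H:7]1Cl` has two new bonds: C3-C7 forms and C2-C1 forms. Inside the old ring C8-C6 rises to a double bond, while C3-C8 drops to a single bond and C6-C2 drops to a single bond. In the alkene C7-C1 drops to a single bond. The reacting atoms form a ring of six atoms at the transition state, and the oxygen ends up as a bridge between C2 and C3. Bromine and chlorine then sit on neighbouring carbons.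

The forecaster reasoned that the cyano group would make the alkene a willing partner for the furan, and that chlorine would help somewhat. It reasoned that bromine and chlorine on adjacent carbons would cost some repulsion. The forecaster thought that giving up the stabilisation of the furan ring should keep the barrier from being small. For the reaction energy it reasoned that two sigma bonds would replace two pi bonds, but that the bridged frame and the sacrificed ring stabilisation should limit the gain.

Now the energies need a convention: the level is ωB97M-V/def2-TZVP//B3LYP-D3(BJ)/def2-SVP in the gas phase and the energies are given in electronic energy, unless something else is named; a barrier is counted from the separated molecules. With that convention the saddle point shows a 20.1 kcal/mol barrier in electronic energy above the separated molecules at ωB97M-V/def2-TZVP//B3LYP-D3(BJ)/def2-SVP in the gas phase. The blind forecast of 19.0 kcal/mol for the barrier in electronic energy above the separated molecules at ωB97M-V/def2-TZVP//B3LYP-D3(BJ)/def2-SVP in the gas phase came out 1.1 kcal/mol too low, which counts as a hit. The product side comes with a reaction energy of -16.0 kcal/mol in electronic energy between the separate, relaxed molecules of the two sides at ωB97M-V/def2-TZVP//B3LYP-D3(BJ)/def2-SVP in the gas phase. On this second quantity, the blind forecast of -13.0 kcal/mol for the reaction energy in electronic energy between the separate, relaxed molecules of the two sides at ωB97M-V/def2-TZVP//B3LYP-D3(BJ)/def2-SVP in the gas phase came out 3.0 kcal/mol too high.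

The starting point of the count is the next choice. The two partners form a complex, and from it the calculation finds a 25.5 kcal/mol barrier in electronic energy above the complex of the two partners at ωB97M-V/def2-TZVP//B3LYP-D3(BJ)/def2-SVP in the gas phase. For the geometry's own method, counted from the complex of the two partners the barrier in electronic energy at B3LYP-D3(BJ)/def2-SVP in the gas phase is 7.3 kcal/mol higher than counted from the separated molecules. One caution: in a basis of this size each partner borrows the other's basis functions once the two are close, which lowers the complex and the transition state by a few kcal/mol against the separated molecules (basis-set superposition).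

Next comes the level of theory on unchanged geometries: keeping the structures of the saddle point and of the minima on both sides as B3LYP-D3(BJ)/def2-SVP gave them, the barrier in electronic energy above the separated molecules in the gas phase is 17.0 kcal/mol at B3LYP-D3(BJ)/def2-SVP, 20.7 kcal/mol at B3LYP-D3(BJ)/def2-TZVP, 17.0 kcal/mol at M06-2X/6-31G(d), 16.8 kcal/mol at PBE0-D3(BJ)/def2-TZVP and 20.1 kcal/mol at ωB97M-V/def2-TZVP. Against the geometry's own method, in electronic energy in the gas phase, the change from B3LYP-D3(BJ)/def2-SVP to B3LYP-D3(BJ)/def2-TZVP//B3LYP-D3(BJ)/def2-SVP raises the barrier, counted from the separated molecules, by 3.7 kcal/mol. For the next functional, in electronic energy in the gas phase, the change from B3LYP-D3(BJ)/def2-SVP to M06-2X/6-31G(d)//B3LYP-D3(BJ)/def2-SVP moves the barrier, counted from the separated molecules, by 0.0 kcal/mol, which counts as about the same. Likewise, in electronic energy in the gas phase, the change from B3LYP-D3(BJ)/def2-SVP to PBE0-D3(BJ)/def2-TZVP//B3LYP-D3(BJ)/def2-SVP moves the barrier, counted from the separated molecules, by 0.2 kcal/mol, which counts as about the same.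

The medium is the remaining variable. Going from the gas phase to the SMD (solvation model based on density) continuum model of toluene at B3LYP-D3(BJ)/def2-SVP, in electronic energy, moves the barrier, counted from the separated molecules, by 0.1 kcal/mol, which counts as about the same. Going from the gas phase to the SMD (solvation model based on density) continuum model of acetonitrile at B3LYP-D3(BJ)/def2-SVP, in electronic energy, lowers the barrier, counted from the separated molecules, by 1.2 kcal/mol.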